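`O=[C:4]([N:3]=[N+:6]=[N-:9])[C:8]1(c2ccc(F)cc2)CCC1`

Look at the carbon C8 with me, and at what it carries: a para-fluorophenyl group, two ring methylene groups and the carbonyl carbon C4. What does C4 carry beyond that? Its oxygen and N3, the inner end of an azide chain that runs N3, N6, N9, with a positive formal charge on N6 and a negative one on N9. Written out, the step is `O=[C:4]([N:3]=[N+:6]=[N-:9])[C:8]1(c2ccc(F)cc2)CCC1>>[N:9]#[N:6].O=[C:4]=[N:3][C:8]1(c2ccc(F)cc2)CCC1`. As drawn, from left to right, this step is a Curtius rearrangement.

The left side holds one molecule, an acyl azide. Its saturated ring has four carbons. How many molecules stand on the right? Two: dinitrogen, made of N6 and N9, and an isocyanate that holds every other atom. Which bond is new on the right? C8-N3: the ring carbon that held C4 on the left now holds N3. Which bonds are gone? C8-C4 breaks, and N3-N6 breaks, which cuts the azide chain into N3 on one side and the pair N6 and N9 on the other. A further two bonds change as drawn, with neither of them forming or breaking. C4-N3 rises to a double bond, and N6-N9 rises to a triple bond. Both products are drawn neutral, with no formal charge on any atom. In the isocyanate, C4 carries two double bonds, one to its oxygen and one to N3, and N3 stands between C4 and C8.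

The geometries come from B3LYP-D3(BJ)/def2-SVP and stay the same at both levels; a reaction energy is the difference between the separate, relaxed molecules of the two sides; the energies are electronic, in the gas phase. The reaction energy of this step is -43.5 kcal/mol at B3LYP-D3(BJ)/def2-SVP, -53.2 kcal/mol at ωB97M-V/def2-TZVP; the shift is -9.7 kcal/mol. In this class, with 224 steps counted, the same change of level shifts the reaction energy by -9.1 kcal/mol in the median, by -9.6 kcal/mol to -8.6 kcal/mol in eight of ten; among those counted, this step lies under that span. For a further step of this class, the reaction energy at ωB97M-V/def2-TZVP is estimated as the one at B3LYP-D3(BJ)/def2-SVP less 9.1 kcal/mol, give or take 0.5 kcal/mol (how far that span reaches from its median); the margin is on the shift between the two levels alone, not on how accurate either level is. Applied to this step, the rule turns -43.5 kcal/mol into -52.6 kcal/mol (less 9.1 kcal/mol); the value computed at ωB97M-V/def2-TZVP is -53.2 kcal/mol, a gap of 0.6 kcal/mol, outside the margin.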